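`C[C:8](=O)[O:2]/[C:1](CO)=[CH:4]\C`

Notes to self: an acetyl shift from oxygen to carbon. Read the groups first. C8 carries a methyl group and a carbonyl oxygen, and its third bond goes to O2. O2 sits on C1, which also carries the hydroxymethyl group. C1 is double-bonded to C4, and C4 carries a methyl group and one hydrogen. The reaction as drawn:

`C[C:8](=O)[O:2]/[C:1](CO)=[CH:4]\C>>C[C:8](=O)[CH:4](C)[C:1](CO)=[O:2]`

Compare the two sides. C8 keeps its methyl group and its carbonyl oxygen, so the acetyl group travels as a unit. Its partner changes: C8-O2 breaks and C4-C8 forms, which makes one bond formed and one broken. In the drawn product, C1-O2 rises to a double bond and C4-C1 drops to a single bond. C1 now carries the hydroxymethyl group and a carbonyl oxygen, and C4 carries the acetyl group, its methyl group and its hydrogen. At the transition state O2, C1, C4 and C8 form a ring of four atoms.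

What would one expect from the structures alone? The forecaster reasoned that a four-centre shift would be poorly allowed if fully concerted. It thought the methyl group on C4 would make that carbon somewhat more nucleophilic, and it judged that this would help only a little. The forecaster guessed a height for the barrier from what it thought typical of four-centre acyl shifts.

The forecaster expected C8-O2 to change before C4-C8, because it thought C8 electrophilic and this ester link weak. The forecaster pictured the acetyl unit loosening from O2 and sliding over the double bond before the new bond would close. The forecaster concluded that the path would run in two stages through a single transition state. The forecaster also expected the transition state to be central, since it judged that the cost of the four-atom ring would keep it near the middle of the path.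

Now walk the path. Unless something else is named, an energy here is an electronic energy at B3LYP-D3(BJ)/def2-SVP in the gas phase, and a barrier is counted from the minimum at the reactant end of the path. The bond orders are of Wiberg's kind, in the IAO basis.

Start with the distances from C8 to its old partner O2 and its new partner C4. 2% into the stretch of the path in which the bonds change, the electronic energy at B3LYP-D3(BJ)/def2-SVP in the gas phase stands at 11.5 kcal/mol above the minimum at the reactant end of the path; C4-C8 is 2.74 Å long (bond order 0.02), C8-O2 is 1.41 Å long (0.91).

Where along the path is the saddle point, and how high?

The transition state comes at 57% of the stretch of the path in which the bonds change. The climb to it comes out as a barrier of 43.7 kcal/mol in electronic energy above the minimum at the reactant end of the path at B3LYP-D3(BJ)/def2-SVP in the gas phase. Beside it stands a barrier of 46.2 kcal/mol in electronic energy above the minimum at the reactant end of the path at ωB97M-V/def2-TZVP//B3LYP-D3(BJ)/def2-SVP in the gas phase. The blind forecast of 43.0 kcal/mol for the barrier in electronic energy above the minimum at the reactant end of the path at B3LYP-D3(BJ)/def2-SVP in the gas phase lies 0.7 kcal/mol under the calculated value and counts as a hit.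

Now its position. The blind forecast that the transition state would be central holds: judged by how far the bond changes have come, the transition state is central.

Do the two bonds at C8 change together, or one after the other? Look at the midpoint of each bond's change, then at the saddle point itself. C8-O2 is half changed at 50% of the stretch of the path in which the bonds change, and C4-C8 is half changed at 65% of that stretch. At the transition state, C8-O2 is further along than C4-C8. As for the sequence, the blind forecast that C8-O2 would change before C4-C8 along the path has the numbers leaning in its favour: they put C8-O2 ahead, though not by enough on every measure for a firm call. The overall shape of the path is the next thing to note: the forecast that the path would run in two stages does not hold: along the path the bonds change in one stage.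

Past the saddle point, go back to the same two distances from C8. 76% into the stretch of the path in which the bonds change, the electronic energy at B3LYP-D3(BJ)/def2-SVP in the gas phase stands at 33.1 kcal/mol above the minimum at the reactant end of the path; C4-C8 is 1.94 Å long (bond order 0.63), C8-O2 is 2.08 Å long (0.16). Mind the gap: the point at 76% of that stretch is not the path's end: its energy stands 38.8 kcal/mol above the minimum at the product end of the path. The step has a reaction energy in electronic energy between the minima at the two ends of the path at B3LYP-D3(BJ)/def2-SVP in the gas phase that comes to -5.7 kcal/mol.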